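`C[C@:9]1(C(N)=O)[CH:1]=[CH:6][CH2:4]1`

Which bonds have to be made and broken between C9, C1, C6 and C4 in `C[C@:9]1(C(N)=O)[CH:1]=[CH:6][CH2:4]1>>C/[C:9](C(N)=O)=[CH:1]/[CH:6]=[CH2:4]`? As drawn, from left to right, this step is an electrocyclic ring opening of a cyclobutene. Now read the left-hand side with me. You have a four-membered carbon ring, and its members, taken in turn round the ring, are C9, C1, C6 and C4. C1 and C6 share the one double bond of the ring, and each of them bears one hydrogen. C4 is a methylene carbon, joined to C6 on one side and to C9 on the other. What sits on C9? You find two substituents there: a methyl group and a primary amide group, whose carbonyl carbon is bonded directly to C9. C9 is a quaternary carbon, and the drawing marks it as the one stereocentre of the reactant. How many bonds break? One: C9-C4 breaks, and the ring opens there. What is made, then? No new pair of atoms is joined; the making lies in bond order. C9-C1 rises to a double bond, C6-C4 rises to a double bond, and C1-C6 drops to a single bond. The bonds to the methyl and amide groups stand as drawn on both sides. What do you have on the right? You have an open chain with two double bonds, linked through C1-C6. C9 is now an alkene carbon bearing the methyl and amide groups, with its stereocentre gone, and C4 is a terminal methylene end.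

Both barriers are electronic energies in the gas phase, counted from the reactant at its lowest located minimum, on geometries from B3LYP-D3(BJ)/def2-SVP. Between M06-2X/def2-TZVP and ωB97M-V/def2-TZVP this step's barrier moves by +0.3 kcal/mol: from 34.3 kcal/mol to 34.6 kcal/mol. Over 208 steps of the class, computed alike, that change has a median of +0.3 kcal/mol; its middle eight tenths run from 0.0 kcal/mol to +0.9 kcal/mol: this step lies inside that span. Between M06-2X/def2-TZVP and ωB97M-V/def2-TZVP the class's median move is small, +0.3 kcal/mol: on a next step of this class computed alike it is the allowance that counts: 0.6 kcal/mol around the barrier at M06-2X/def2-TZVP with the median added, as in eight of ten or more of these steps. Held against this step: the sum, 34.6 kcal/mol, lies 0.0 kcal/mol from the barrier at ωB97M-V/def2-TZVP, 34.6 kcal/mol: inside the allowance.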